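`C[C@H:8]1[S:3][CH:1]=[C:7]1c1ccc(C(F)(F)F)cc1`

The starting material is a ring of four atoms: S3, C1, C7 and C8. C8 sits next to the sulfur and carries a methyl group and one hydrogen. C1, the other neighbour of S3, carries one hydrogen and is double-bonded to C7. C7 carries a phenyl ring, and that ring has a trifluoromethyl group in the para position. The reaction as drawn is `C[C@H:8]1[S:3][CH:1]=[C:7]1c1ccc(C(F)(F)F)cc1>>C/[CH:8]=[C:7](\c1ccc(C(F)(F)F)cc1)[CH:1]=[S:3]`.

As drawn, from left to right, this step is a four-electron ring opening of a 2H-thiete.

Which bonds change on the way from one side to the other? S3-C8 breaks, and the ring is open. C1-C7 drops to a single bond. S3-C1 rises to a double bond, and so does C7-C8. The methyl group now stands on a carbon-carbon double bond, and the chain ends in a carbon-sulfur double bond.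

Where do the structures come from? The saddle point and the minima on both sides were optimised at B3LYP-D3(BJ)/def2-SVP. Every other level named below is a single point on those structures.

How high is the barrier, and what is the energy of the product relative to the reactant, on the level of the optimisation itself? What follows is electronic energy at B3LYP-D3(BJ)/def2-SVP in the gas phase, with each barrier counted from the reactant at its lowest located minimum, wherever nothing else is named. The calculation arrives at a barrier that comes to 22.5 kcal/mol in electronic energy above the reactant at its lowest located minimum at B3LYP-D3(BJ)/def2-SVP in the gas phase. The step comes with a -3.7 kcal/mol reaction energy in electronic energy between the reactant and the product, each at its lowest located minimum at B3LYP-D3(BJ)/def2-SVP in the gas phase.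

What does the same basis set yield at B3LYP/def2-SVP? On the same geometries, the step has a barrier that comes to 22.8 kcal/mol in electronic energy above the reactant at its lowest located minimum at B3LYP/def2-SVP//B3LYP-D3(BJ)/def2-SVP in the gas phase. The two ends of the step are separated by a -3.1 kcal/mol reaction energy in electronic energy between the reactant and the product, each at its lowest located minimum at B3LYP/def2-SVP//B3LYP-D3(BJ)/def2-SVP in the gas phase. Set against B3LYP-D3(BJ)/def2-SVP, B3LYP/def2-SVP//B3LYP-D3(BJ)/def2-SVP moves the barrier, counted from the reactant at its lowest located minimum, by 0.3 kcal/mol: the two values count as about the same; both barriers are in electronic energy in the gas phase.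

What does ωB97X-D/6-311+G(d,p) give for the step? On those geometries, the step has a barrier that comes to 27.3 kcal/mol in electronic energy above the reactant at its lowest located minimum at ωB97X-D/6-311+G(d,p)//B3LYP-D3(BJ)/def2-SVP in the gas phase. The step carries a -0.8 kcal/mol reaction energy in electronic energy between the reactant and the product, each at its lowest located minimum at ωB97X-D/6-311+G(d,p)//B3LYP-D3(BJ)/def2-SVP in the gas phase. Set against B3LYP-D3(BJ)/def2-SVP, ωB97X-D/6-311+G(d,p)//B3LYP-D3(BJ)/def2-SVP raises the barrier, counted from the reactant at its lowest located minimum, by 4.8 kcal/mol; both barriers are in electronic energy in the gas phase.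

And with the other basis set, at ωB97X-D/def2-TZVP? On the same geometries, the step shows a barrier that comes to 28.5 kcal/mol in electronic energy above the reactant at its lowest located minimum at ωB97X-D/def2-TZVP//B3LYP-D3(BJ)/def2-SVP in the gas phase. For the two ends, the calculation has a 0.7 kcal/mol reaction energy in electronic energy between the reactant and the product, each at its lowest located minimum at ωB97X-D/def2-TZVP//B3LYP-D3(BJ)/def2-SVP in the gas phase. Set against B3LYP-D3(BJ)/def2-SVP, ωB97X-D/def2-TZVP//B3LYP-D3(BJ)/def2-SVP raises the barrier, counted from the reactant at its lowest located minimum, by 6.0 kcal/mol; both barriers are in electronic energy in the gas phase.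

One level remains: what does ωB97M-V/def2-TZVP make of the same saddle point? On those geometries, the calculation yields a barrier that comes to 28.2 kcal/mol in electronic energy above the reactant at its lowest located minimum at ωB97M-V/def2-TZVP//B3LYP-D3(BJ)/def2-SVP in the gas phase. Reactant and product are separated by a 0.1 kcal/mol reaction energy in electronic energy between the reactant and the product, each at its lowest located minimum at ωB97M-V/def2-TZVP//B3LYP-D3(BJ)/def2-SVP in the gas phase. Set against B3LYP-D3(BJ)/def2-SVP, ωB97M-V/def2-TZVP//B3LYP-D3(BJ)/def2-SVP raises the barrier, counted from the reactant at its lowest located minimum, by 5.7 kcal/mol; both barriers are in electronic energy in the gas phase.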